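On seeing the two structures the forecaster thought of an exchange across a nitrogen-oxygen bond.

Drawn with labels, the step is `O[C:2](O)=[O:5].C=[N:4][O:9]C>>C=[N:4][O:5][C:2](O)(O)[O:9]C`. Partner A is `[O:5]=[C:2](O)O`, which bears C2 and O5, and partner B is `C=[N:4][O:9]C`, which bears N4 and O9. In partner A, C2 carries two hydroxyl groups and a double bond to O5. In partner B, N4 is double-bonded to a methylene end and singly bonded to O9, and O9 carries a methyl group. In the product, O5 links C2 to N4, and C2 bears O9 as well as both hydroxyl groups. Two bonds form, O9-C2 and N4-O5. O9-N4 breaks, and C2-O5 drops to a single bond. The reacting atoms C2, O5, N4 and O9 form a ring of four atoms at the transition state.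

How hard should such an exchange be? The forecaster reasoned that the orbitals could not overlap well at the same time in so tight a ring. It thought that the weak nitrogen-oxygen bond would help. The forecaster judged that the two hydroxyl groups would make C2 electrophilic enough to receive O9. The forecaster expected O5 to be a poor nucleophile toward N4, which would carry a lone pair of its own. All this should give a barrier typical of forbidden-like four-center exchanges.

Where on the path should the transition state stand? The forecaster reasoned that the step would trade one nitrogen-oxygen bond for another and a carbonyl pi bond for a carbon-oxygen sigma bond. It expected a step close to thermoneutral or mildly downhill. With no strong driving force the transition state should stand near the middle of the path. The forming and breaking bonds should reach comparable fractional extension there, and that would make the transition state central. The forecaster guessed a distance for N4-O5 as it formed. It guessed a distance for O9-N4 stretched from its normal value.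

So how high is the climb? Energies enter here, and energies are given in electronic energy at ωB97M-V/def2-TZVP//B3LYP-D3(BJ)/def2-SVP in the gas phase, unless something else is named, and a barrier is counted from the separated molecules. In the calculation, keeping the structures of the saddle point and of the minima on both sides as B3LYP-D3(BJ)/def2-SVP gave them, the barrier in electronic energy above the separated molecules in the gas phase is 71.2 kcal/mol at B3LYP-D3(BJ)/def2-SVP, 81.9 kcal/mol at M06-2X/def2-TZVP and 78.0 kcal/mol at ωB97M-V/def2-TZVP. The blind forecast of 48.0 kcal/mol for the barrier in electronic energy above the separated molecules at ωB97M-V/def2-TZVP//B3LYP-D3(BJ)/def2-SVP in the gas phase was 30.0 kcal/mol too low.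

Which way do electrons move between the partners? The frontier orbitals of the separated molecules open this question. Partner A has the HOMO of partner A at -8.2 eV at B3LYP-D3(BJ)/def2-SVP and the LUMO of partner A at 0.8 eV at B3LYP-D3(BJ)/def2-SVP. Partner B has the HOMO of partner B at -7.0 eV at B3LYP-D3(BJ)/def2-SVP and the LUMO of partner B at -0.3 eV at B3LYP-D3(BJ)/def2-SVP. The gap from the HOMO of partner A to the LUMO of partner B at B3LYP-D3(BJ)/def2-SVP, 7.9 eV, and the gap from the HOMO of partner B to the LUMO of partner A at B3LYP-D3(BJ)/def2-SVP, 7.7 eV, are about the same. Charges and bonds need a convention of their own: by bond order is meant the Wiberg bond order in the IAO basis, by charge the IAO charge, at B3LYP-D3(BJ)/def2-SVP. Partner B has given up 0.14 e of charge at the transition state, and partner A has taken up 0.14 e of charge at the transition state. Within partner B, N4 carries a charge of -0.10 e on N4 at the reactant end of the path and a charge of 0.01 e on N4 at the transition state. Within partner A, O5 carries a charge of -0.48 e on O5 at the reactant end of the path and a charge of -0.52 e on O5 at the transition state.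

What are the distances in the four-membered ring? The bond that breaks opens the account. Partner B enters with O9-N4 at 1.39 Å at the reactant end of the path. The optimised structure has O9-N4 at 1.95 Å at the transition state. The forecast of 1.80 Å for O9-N4 was 0.15 Å too short, which counts as a hit.

The new bond on nitrogen is the next distance in question. The same structure has N4-O5 at 2.06 Å. The forecast of 1.85 Å for N4-O5 was 0.21 Å too short. The path ends with N4-O5 at 1.38 Å at the product end of the path.

The new bond on carbon remains. The optimised structure has O9-C2 at 1.61 Å at the transition state, and the path ends with O9-C2 at 1.39 Å at the product end of the path.

How far has each bond come? The two new bonds show O9-C2 with a bond order of 0.60 at the transition state and N4-O5 with a bond order of 0.36. The two old bonds show O9-N4 with a bond order of 0.44 and C2-O5 with a bond order of 1.27. Counted from one end of the path to the other, O9-C2 has made 62% of its change in bond order. On the nitrogen side, N4-O5 has made 36% of its change in bond order. For the bond that breaks, O9-N4 has made 57% of its change in bond order. Of the two bonds at nitrogen, O9-N4 is further along than N4-O5 at the transition state. Over the ring as a whole, the three forming and breaking bonds have made 51% of their change in bond order on average at the transition state. The blind forecast that the transition state would be central holds: this is a central transition state.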